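At the reactant end of the path stand two partners, `C[CH-:4][NH+:9]=[CH2:8]` and `C[C@:1]1(N)O[CH2:5]1`, and the reaction as drawn leads to `C[CH:4]1[NH:9][CH2:8][CH2:5]O[C:1]1(C)N`. The first partner has a chain of three heavy atoms. C4 at one end carries a methyl group, one hydrogen and the formal negative charge; N9 in the middle carries one hydrogen and the formal positive charge; C8 at the other end is a methylene group, joined to N9 by a double bond. The second partner is a three-membered ring of C1, C5 and an oxygen atom. C1 bears a methyl group and an amino group, and C5 is a methylene group. The product is a six-membered ring with one nitrogen atom and one oxygen atom in it. Reading round that ring gives the sequence C1, C4, N9, C8, C5, oxygen, and back to C1.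

Comparing the two sides of the drawing gives the bonds that change. C1-C4 forms and C5-C8 forms, and each new bond joins a ring carbon of the second partner to an end of the chain. C1-C5 breaks: the three-membered ring opens at its carbon-carbon bond, and the oxygen atom stays bonded to both C1 and C5. C8-N9 drops to a single bond, and the formal charges on C4 and N9 are gone from the drawn product. At the transition state the reacting atoms C1, C4, N9, C8 and C5 form a ring of five atoms.

What the drawing leaves open can be put as questions. How high is the barrier on the way from one side to the other? Where along the path does the transition state lie? Do C1-C4, C5-C8 and C1-C5 change together or one after the other?

To follow the path, two conventions are needed. Unless something else is named, an energy here is an electronic energy at B3LYP-D3(BJ)/def2-SVP in the gas phase, and a barrier is counted from the complex of the two partners. Likewise, charges are IAO charges and bond orders are Wiberg bond orders in the IAO basis.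

The molecule can be read through three carbon-carbon distances, those of C1-C4, C5-C8 and C1-C5. 3% into the stretch of the path in which the bonds change, the electronic energy at B3LYP-D3(BJ)/def2-SVP in the gas phase stands at 34.2 kcal/mol above the complex of the two partners; C1-C4 is 2.66 Å long (bond order 0.05), C5-C8 is 2.45 Å long (0.08), C1-C5 is 1.58 Å long (0.91).

The next place to look at is the top of the climb, the saddle point between the two sides. The saddle point of the path comes out with a barrier in electronic energy above the complex of the two partners at B3LYP-D3(BJ)/def2-SVP in the gas phase that comes to 50.2 kcal/mol. Beside it stands a barrier in electronic energy above the complex of the two partners at ωB97M-V/def2-TZVP//B3LYP-D3(BJ)/def2-SVP in the gas phase that comes to 50.3 kcal/mol. Where on the path is that saddle point? The transition state comes at 27% of the stretch of the path in which the bonds change. What kind of transition state is this? Judged by how far the bond changes have come, the transition state is early.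

That leaves the sequence of the three carbon-carbon bonds. Along the path the bonds change in one stage. Bond by bond, C1-C4 reaches half of its change at 41% of the stretch of the path in which the bonds change, C5-C8 reaches half of its change at 33% of that stretch, and C1-C5 reaches half of its change at 30% of that stretch.

The same three distances can then be read once more at the far side of the stretch. 97% into the stretch of the path in which the bonds change, the electronic energy at B3LYP-D3(BJ)/def2-SVP in the gas phase stands at 29.9 kcal/mol below the complex of the two partners; C1-C4 is 1.87 Å long (bond order 0.82), C5-C8 is 1.60 Å long (0.97), C1-C5 is 2.30 Å long (0.01). The point at 97% of that stretch is not the path's end: its energy stands 30.0 kcal/mol above the minimum at the product end of the path. The calculation gives a reaction energy of -59.9 kcal/mol in electronic energy between the minima at the two ends of the path at B3LYP-D3(BJ)/def2-SVP in the gas phase. This step's reaction energy is better taken from ωB97M-V/def2-TZVP, which on the same geometries gives -67.4 kcal/mol.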